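Notes to self on the ene-type step between propyne and acetylene, starting at the reactant end where every bond is still as drawn. The two partners are `[CH3:2][C:1]#[CH:5]` and `[CH:9]#[CH:6]`. In the propyne, C2 is the methyl carbon and carries H2, C1 is the inner alkyne carbon, C5 is the terminal alkyne carbon. In the acetylene, C6 and C9 are the two triply bonded carbons. The product is `[CH2:9]=[CH:6][CH:5]=[C:1]=[CH2:2]`, a vinyl group on an allene.

Reading the two drawings against each other gives the bookkeeping. C5-C6 forms, and this is the new carbon-carbon link between the partners. C9-H2 forms, while C2-H2 breaks, so H2 moves from the methyl carbon to the acetylene end. C2-C1 rises to a double bond. C5-C1 goes from triple to double, and C6-C9 does the same. Tracing the reacting atoms C2, C1, C5, C6, C9, H2 and back to C2 gives a ring of six atoms at the transition state.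

Questions I want answered while walking the path. Where in the stretch of bond change does the transition state lie? Do the changes come in one go or in separate stages? How far has the hydrogen moved at the top, and how high is the top?

Conventions before any number: by bond order is meant the Wiberg bond order in the IAO basis, by charge the IAO charge. Also, the level is B3LYP-D3(BJ)/def2-SVP in the gas phase and the energies are given in electronic energy, unless something else is named; a barrier is counted from the complex of the two partners.

On the staging, along the path the bonds change in one stage.

Now the top of the profile. Things to look at there: the gap between C5 and C6, and where H2 stands between its old carbon and its new one. The calculation gives it so: 43% into the stretch of the path in which the bonds change, the electronic energy at B3LYP-D3(BJ)/def2-SVP in the gas phase stands at 29.9 kcal/mol above the complex of the two partners; C9-H2 is 1.65 Å long (bond order 0.25), C5-C6 is 2.07 Å long (0.39), C2-H2 is 1.21 Å long (0.67). On the hydrogen transfer, at the transition state, C2-H2 and C9-H2 are about equally far along. As for the character of this point, judged by how far the bond changes have come, the transition state is early.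

The height is already in that point, but for the record the calculation puts the climb at a 29.9 kcal/mol barrier in electronic energy above the complex of the two partners at B3LYP-D3(BJ)/def2-SVP in the gas phase. Single points on the same geometries yield a 36.9 kcal/mol barrier in electronic energy above the complex of the two partners at ωB97M-V/def2-TZVP//B3LYP-D3(BJ)/def2-SVP in the gas phase.

For the midpoints of the three drawn changes, the calculation finds that C5-C6 reaches half of its change at 52% of the stretch of the path in which the bonds change, and that C2-H2 reaches half of its change at 53% of that stretch. For the remaining one, C9-H2 reaches half of its change at 54% of that stretch.

What is left is the product end. Things to check there: whether H2 is settled on C9, what remains of its contact to C2, and the length of the link between C5 and C6. Near the close, 98% into the stretch of the path in which the bonds change, the electronic energy at B3LYP-D3(BJ)/def2-SVP in the gas phase stands at -23.2 kcal/mol above the complex of the two partners; C9-H2 is 1.09 Å long (bond order 0.92), C5-C6 is 1.63 Å long (0.98), C2-H2 is 1.97 Å long (0.04).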